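In `CC(C)(C)c1cccc[c:3]1[N+:4]#[C-:5]>>CC(C)(C)c1cccc[c:3]1[C:5]#[N:4]`, one bond has to be made, C3-C5, and one has to be broken, C3-N4. The step drawn here, read from left to right, is a rearrangement of an isocyanide to a nitrile. The reactant `[C-:5]#[N+:4][c:3]1ccccc1C(C)(C)C` is built on a benzene ring. The ring consists of six carbon atoms, four of which carry hydrogen, and the other two are neighbours that each carry a substituent. One of these two is C3, which bears the isocyano group through N4. Besides N4, C3 is bonded to its two ring neighbours and carries no hydrogen. One of those neighbours bears a tert-butyl group: a quaternary carbon with three methyl groups, attached to the ring by a carbon-carbon single bond. This group is drawn unchanged on both sides of the arrow. N4 is bonded to two atoms, C3 and C5, and carries the formal positive charge. C5 carries the formal negative charge, is bonded to N4 alone, by a triple bond, and ends the chain. The two formal charges stand on adjacent atoms and cancel, leaving the molecule neutral overall. Of the three labelled atoms, C3 belongs to the ring, while N4 and C5 lie outside it. In the product `CC(C)(C)c1cccc[c:3]1[C:5]#[N:4]`, the new bond is C3-C5: C3 now bears carbon in place of nitrogen, C5 bears the ring and the triple bond to N4, and N4 is the terminal atom of the cyano group. Electronic energies in the gas phase, barriers from the reactant at its lowest located minimum; both levels on geometries from B3LYP-D3(BJ)/def2-SVP. 43.1 kcal/mol at B3LYP-D3(BJ)/def2-SVP, 38.4 kcal/mol at ωB97M-V/def2-TZVP: this step's barrier moves by -4.7 kcal/mol between the two. Among the 192 steps of its class computed alike the median move is -5.0 kcal/mol; between -5.7 kcal/mol and -4.8 kcal/mol lie eight of ten: this step lies over the upper end of that span. Add the class's median to a barrier at B3LYP-D3(BJ)/def2-SVP: in eight of ten or more of these steps the sum lay within 0.7 kcal/mol of the barrier at ωB97M-V/def2-TZVP; on a next step of the class allow for as much. For this step the sum is 38.1 kcal/mol and the barrier at ωB97M-V/def2-TZVP 38.4 kcal/mol: 0.3 kcal/mol apart, within the allowance.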